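`[CH:7]#[N+:8][CH2-:2].FC(F)[C:5]#[CH:6]>>FC(F)[C:5]1=[CH:6][CH2:2][N:8]=[CH:7]1`

`O=[N+]([O-])c1ccc([C:7]#[N+:8][CH2-:2])cc1.FC(F)[C:5]#[CH:6]>>O=[N+]([O-])c1ccc([C:7]2=[N:8][CH2:2][CH:6]=[C:5]2C(F)F)cc1`

Read from left to right, both reactions drawn here are of one class: each is a 1,3-dipolar cycloaddition of a nitrile ylide to an alkyne.

The single change between the two structures sits on C7: the hydrogen member has a hydrogen atom there, and the 4-nitrophenyl member has a benzene ring whose nitro group stands para to the ring carbon bonded to C7. Each ylide is a chain of three heavy atoms, C7, N8 and C2. N8 is the middle atom and bears the positive formal charge, C2 is a methylene end and bears the negative formal charge, and C7 is triply bonded to N8. The partner in both members is the same alkyne, a three-carbon molecule with a terminal C5-C6 triple bond: C6 bears a hydrogen atom and C5 bears a difluoromethyl group. Two bonds form, C7-C5 and C2-C6, and the drawing marks none as breaking. C5-C6 becomes a double bond, and the carbon-nitrogen triple bond of the ylide also becomes a double bond. The changed group therefore stands directly on C7, an atom of the new bond C7-C5. Each product holds a five-membered ring of four carbons and one nitrogen, running C5, C6, C2, N8, C7, with the difluoromethyl group on C5 and the hydrogen atom or the 4-nitrophenyl group on C7.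

The geometries come from B3LYP-D3(BJ)/def2-SVP for both levels; gaps of 1.0 kcal/mol or less are left uncalled; every barrier below is an electronic energy in the gas phase; the two barriers have the same kind of zero: the separated molecules. At M06-2X/def2-TZVP the calculation gives 4.2 kcal/mol for the hydrogen member and 3.6 kcal/mol for the 4-nitrophenyl member: the two lie 0.6 kcal/mol apart, too close to call. At ωB97M-V/def2-TZVP one finds a barrier of 4.2 kcal/mol for the hydrogen member and of 2.7 kcal/mol for the 4-nitrophenyl member, a gap of 1.5 kcal/mol with the 4-nitrophenyl member as the lower. Going from M06-2X/def2-TZVP to ωB97M-V/def2-TZVP, the barrier of the hydrogen member moves by 0.0 kcal/mol, that of the 4-nitrophenyl member by -0.9 kcal/mol; with its sign, as the 4-nitrophenyl member's barrier less the hydrogen member's, the gap reads -0.6 kcal/mol and then -1.5 kcal/mol: a move of 0.9 kcal/mol. Among 173 counted pairs that 185 reactions of the class form, barriers move by 0.4 kcal/mol in the median, gaps by 0.2 kcal/mol, each taken without its sign; in eight of ten pairs the gap moves by 0.3 kcal/mol at most; 101 of the pairs have a gap that is called at M06-2X/def2-TZVP: at ωB97M-V/def2-TZVP the order is kept in 97 of these, turned round in none and too close to call in 4; the count takes in this pair too. Where a further pair of the class comes in, the estimate of the gap at ωB97M-V/def2-TZVP is the gap at M06-2X/def2-TZVP, to within 0.3 kcal/mol in eight cases of ten; a single barrier is another matter: its median move, 0.4 kcal/mol, is at least twice the gap's, 0.2 kcal/mol; none of these numbers says how accurate either level is. With 0.9 kcal/mol, the move of this pair's gap lies beyond the allowance of 0.3 kcal/mol; at M06-2X/def2-TZVP the two are too close to call; at ωB97M-V/def2-TZVP the 4-nitrophenyl member has the lower barrier.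

How often such an estimate holds was counted on some computed cases of the class; for further cases it may hold less often.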